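Three bonds are at stake in `CC[CH2:1][C:8]1([S@@:6](C)=[O:9])CCCC1>>CC[CH:1]=[C:8]1CCCC1.C[S:6][OH:9]`: H1-O9 forms, H1-C1 breaks and C8-S6 breaks. As drawn, from left to right, this step is a sulfoxide syn elimination.

In the reactant, S6 carries a methyl group and O9, and it is bound to C8, a carbon of a five-membered ring. C8 also carries a propyl chain, and C1 is the chain carbon joined to C8. H1 is bonded to C1. O9 thus has to take up a hydrogen from the carbon next to the one that holds sulfur. As C8-S6 and H1-C1 break, S6-O9 drops to a single bond and C1-C8 rises to a double bond, which links the chain to the intact ring. The sulfur fragment keeps its methyl group and O9, and O9 now bears the former H1.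

Several questions are open here. How high does the saddle point lie on the way to these products? From which point on the energy surface is that height counted? How much does the number move when the same structures are evaluated at other levels, and what does a continuum medium do to it? And where does the step end relative to its start?

The setting, unless another is named: electronic energy, ωB97M-V/def2-TZVP//B3LYP-D3(BJ)/def2-SVP, the gas phase, with a barrier measured from the reactant at its lowest located minimum. The calculation gives the step a barrier of 34.9 kcal/mol above the reactant at its lowest located minimum, in electronic energy at ωB97M-V/def2-TZVP//B3LYP-D3(BJ)/def2-SVP in the gas phase. The path has a starting point of its own as well. From there, the same saddle point carries a barrier of 34.2 kcal/mol above the minimum at the reactant end of the path, in electronic energy at ωB97M-V/def2-TZVP//B3LYP-D3(BJ)/def2-SVP in the gas phase.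

The next question concerns the level. With the saddle point and the minima on both sides kept as optimised at B3LYP-D3(BJ)/def2-SVP, the barrier in electronic energy above the reactant at its lowest located minimum in the gas phase comes to 22.1 kcal/mol at B3LYP-D3(BJ)/def2-SVP, 25.6 kcal/mol at B3LYP-D3(BJ)/6-31G(d), 29.8 kcal/mol at ωB97X-D/6-311+G(d,p), 34.4 kcal/mol at ωB97X-D/def2-TZVP and 34.9 kcal/mol at ωB97M-V/def2-TZVP. Each value can also be set against the level that supplied the geometries. Taking the first comparison, from B3LYP-D3(BJ)/def2-SVP to B3LYP-D3(BJ)/6-31G(d)//B3LYP-D3(BJ)/def2-SVP the barrier, counted from the reactant at its lowest located minimum, rises by 3.5 kcal/mol; both barriers are in electronic energy in the gas phase. In the second comparison, from B3LYP-D3(BJ)/def2-SVP to ωB97X-D/6-311+G(d,p)//B3LYP-D3(BJ)/def2-SVP the barrier, counted from the reactant at its lowest located minimum, rises by 7.7 kcal/mol; both barriers are in electronic energy in the gas phase. In the third, from B3LYP-D3(BJ)/def2-SVP to ωB97X-D/def2-TZVP//B3LYP-D3(BJ)/def2-SVP the barrier, counted from the reactant at its lowest located minimum, rises by 12.3 kcal/mol; both barriers are in electronic energy in the gas phase.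

Two solvents remain, each in two continuum models. At B3LYP-D3(BJ)/def2-SVP, in electronic energy, a conductor-like polarizable continuum model of acetonitrile in place of the gas phase raises the barrier, counted from the reactant at its lowest located minimum, by 2.0 kcal/mol, and at B3LYP-D3(BJ)/def2-SVP, in electronic energy, the SMD (solvation model based on density) continuum model of acetonitrile in place of the gas phase raises the barrier, counted from the reactant at its lowest located minimum, by 1.3 kcal/mol. For the other solvent, at B3LYP-D3(BJ)/def2-SVP, in electronic energy, a conductor-like polarizable continuum model of toluene in place of the gas phase raises the barrier, counted from the reactant at its lowest located minimum, by 1.1 kcal/mol, and at B3LYP-D3(BJ)/def2-SVP, in electronic energy, the SMD (solvation model based on density) continuum model of toluene in place of the gas phase moves the barrier, counted from the reactant at its lowest located minimum, by 0.4 kcal/mol: the two values count as about the same.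

Where does the step lead, with C1-C8 now a double bond and the former H1 on O9? The step shows a reaction energy of -1.3 kcal/mol between the minima at the two ends of the path, in electronic energy at B3LYP-D3(BJ)/def2-SVP in the gas phase. The path closes with a reaction energy of 8.3 kcal/mol between the minima at the two ends of the path, in electronic energy at ωB97M-V/def2-TZVP//B3LYP-D3(BJ)/def2-SVP in the gas phase.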